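`C[CH:8](C)[C:5](C)(C)[N+:6](C)(C)[O-:7]`

Two bonds break here and one forms: H8-C8 and C5-N6 break, H8-O7 forms. What about C8-C5? It rises to a double bond. Write the whole change down, and keep the labels in view: `C[CH:8](C)[C:5](C)(C)[N+:6](C)(C)[O-:7]>>C[C:8](C)=[C:5](C)C.C[N:6](C)[OH:7]`.

Now read the reactant, `C[CH:8](C)[C:5](C)(C)[N+:6](C)(C)[O-:7]`. N6 carries a positive charge and O7 a negative one, and N6 is bonded to C5. C5 is bonded to C8, and C8 carries H8. What do you get when these bonds change in the same step? You get `C[C:8](C)=[C:5](C)C`, where C8 and C5 each carry two methyl groups, and `C[N:6](C)[OH:7]`, where O7 carries the former H8.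

Where does the saddle point come from? The saddle point and the minima on both sides were optimised at B3LYP-D3(BJ)/def2-SVP in gas phase. Every other level you meet today is a single point on those geometries. So what is open? How high is the barrier at each level? What reaction energy does each level give? How far does each barrier stand from the one at the geometry's own level?

Before any energy, a word on counting: barriers are counted from the reactant at its lowest located minimum; unless something else is named they are given in electronic energy, in the gas phase, at B3LYP-D3(BJ)/def2-SVP. For the level of the geometry, the calculation gives a barrier in electronic energy above the reactant at its lowest located minimum at B3LYP-D3(BJ)/def2-SVP in the gas phase that comes to 13.9 kcal/mol. Now change the basis set alone, and you have a barrier in electronic energy above the reactant at its lowest located minimum at B3LYP-D3(BJ)/6-31G(d)//B3LYP-D3(BJ)/def2-SVP in the gas phase that comes to 17.7 kcal/mol. Next, change both functional and basis set on those same geometries: the result is a barrier in electronic energy above the reactant at its lowest located minimum at M06-2X/6-311+G(d,p)//B3LYP-D3(BJ)/def2-SVP in the gas phase that comes to 25.7 kcal/mol. The last level, with another functional on that same basis set, gives a barrier in electronic energy above the reactant at its lowest located minimum at ωB97X-D/6-311+G(d,p)//B3LYP-D3(BJ)/def2-SVP in the gas phase that comes to 22.4 kcal/mol.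

And the two sides of the reaction? Take the levels in the same order. The level of the geometry has a -1.5 kcal/mol reaction energy in electronic energy between the separate, relaxed molecules of the two sides at B3LYP-D3(BJ)/def2-SVP in the gas phase. Next in line stands a 1.4 kcal/mol reaction energy in electronic energy between the separate, relaxed molecules of the two sides at B3LYP-D3(BJ)/6-31G(d)//B3LYP-D3(BJ)/def2-SVP in the gas phase. Then comes a 0.9 kcal/mol reaction energy in electronic energy between the separate, relaxed molecules of the two sides at M06-2X/6-311+G(d,p)//B3LYP-D3(BJ)/def2-SVP in the gas phase. The last level gives a 0.1 kcal/mol reaction energy in electronic energy between the separate, relaxed molecules of the two sides at ωB97X-D/6-311+G(d,p)//B3LYP-D3(BJ)/def2-SVP in the gas phase.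

Now you can answer the last question, level by level. In electronic energy in the gas phase, the change from B3LYP-D3(BJ)/def2-SVP to B3LYP-D3(BJ)/6-31G(d)//B3LYP-D3(BJ)/def2-SVP raises the barrier, counted from the reactant at its lowest located minimum, by 3.9 kcal/mol. Next in the same order, in electronic energy in the gas phase, the change from B3LYP-D3(BJ)/def2-SVP to M06-2X/6-311+G(d,p)//B3LYP-D3(BJ)/def2-SVP raises the barrier, counted from the reactant at its lowest located minimum, by 11.8 kcal/mol. And for the final level, in electronic energy in the gas phase, the change from B3LYP-D3(BJ)/def2-SVP to ωB97X-D/6-311+G(d,p)//B3LYP-D3(BJ)/def2-SVP raises the barrier, counted from the reactant at its lowest located minimum, by 8.5 kcal/mol.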